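`C[C:7](=O)[O:4]/[C:1](C)=[N:8]/C1CCC1`

A methyl group sits on C1, another sits on C7, and a cyclobutyl group sits on N8 in the step as drawn: `C[C:7](=O)[O:4]/[C:1](C)=[N:8]/C1CCC1>>C[C:7](=O)[N:8](C1CCC1)[C:1](C)=[O:4]`. The step drawn here, read from left to right, is a Mumm rearrangement. The reactant is a single open chain of reacting atoms, running C7, O4, C1, N8. C7 is the carbonyl carbon of an acetyl group: it bears its methyl group, a doubly bonded oxygen that carries no label, and a single bond to O4. O4 is the link in the chain, joined by single bonds to C7 and to C1. C1 bears its methyl group, the single bond to O4 and a double bond to N8. N8 has two neighbours, C1 and one carbon of the cyclobutyl group. That group is a saturated ring of four carbons, and none of its bonds is among those that change. Neither O4 nor N8 carries a hydrogen, and the drawing shows no formal charges.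

The acetyl group passes from O4 to N8 in this step, and the two ends of the chain become bonded. N8-C7 forms as a new bond. O4-C7 breaks. C1-O4 rises to a double bond, and C1-N8 drops to a single bond. In the product, N8 bears three carbons: C1, C7 and the ring carbon. O4 is now the carbonyl oxygen of C1, which gives the nitrogen two acetyl groups.

On geometries from B3LYP-D3(BJ)/def2-SVP throughout: electronic energies in the gas phase, with barriers from the reactant at its lowest located minimum. At M06-2X/def2-TZVP this step's barrier is 21.9 kcal/mol, at ωB97M-V/def2-TZVP 19.4 kcal/mol: a move by -2.5 kcal/mol. Among the 110 steps of its class computed alike the median move is -2.6 kcal/mol; between -2.9 kcal/mol and -2.1 kcal/mol lie eight of ten: this step lies inside that span. A next step of this class computed alike: its barrier at M06-2X/def2-TZVP plus the class's median, give or take 0.5 kcal/mol, is what to expect at ωB97M-V/def2-TZVP: it held in eight of ten or more of these steps. For this step too the sum came within the allowance: 19.3 kcal/mol, 0.1 kcal/mol from its barrier at ωB97M-V/def2-TZVP; with nothing added the two barriers lie 2.5 kcal/mol apart; this step is itself among the 110 steps counted.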